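Here is the reaction as drawn: `C[C@H:9](c1ccco1)[C:1](=O)[CH:8]=[N+:2]=[N-:6]>>C[C@H:9](c1ccco1)[CH:8]=[C:1]=O.[N:2]#[N:6]`. On the left, a diazo group sits on the carbon next to a ketone: C8 carries one hydrogen and the N2-N6 unit, and its neighbour C1 carries the carbonyl oxygen. The third neighbour of C1 is C9, a stereocentre bearing a methyl group, a hydrogen and a furan ring, joined through the ring carbon next to the ring oxygen. As drawn, from left to right, this step is a Wolff rearrangement.

The chain of reacting atoms in the starting material runs C9, C1, C8, N2, N6. As drawn, C8 is doubly bonded to N2, N2 carries the formal positive charge and N6 the formal negative charge. C1 has single bonds to C8 and C9. The furan ring has five members, four carbons and one oxygen; it carries no labelled atom, and none of its bonds changes.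

Two bonds break and one forms. C8-N2 breaks, and N2-N6 rises to a triple bond. C9-C1 breaks and C9-C8 is the new bond, so C9 exchanges one carbon neighbour for another. C1-C8 rises to a double bond. The carbonyl oxygen stays on C1. C9 keeps its methyl group, hydrogen and furan ring, and the drawing gives these the same arrangement with C8 in the place of C1.

One molecule gives two. What is new in `C[C@@H:9]([CH:8]=[C:1]=O)c1ccco1` is the ketene unit, in which C1 bears two double bonds, one to oxygen and one to C8, and C8 bears its hydrogen and C9. The other product is dinitrogen, `N#N`, a neutral molecule.

In this class one molecule passes through the saddle point; level, geometries and harmonic frequencies: B3LYP-D3(BJ)/def2-SVP; an ideal gas, 298.15 K, 1 atm; barriers count from the reactant at its lowest located minimum. The Gibbs free energy of activation is the electronic barrier plus the changes in zero-point energy and thermal enthalpy, plus the entropy term, which is minus the temperature times the change in entropy. A correction of -4.5 kcal/mol leads from 43.0 kcal/mol in electronic energy to 38.5 kcal/mol in free energy. The entropy term alone comes to -1.8 kcal/mol: a single molecule keeps its translation and nearly all its rotation on the way to the saddle point. 104 reactions counted for the class: a median correction of -4.9 kcal/mol, four in five between -5.6 kcal/mol and -3.6 kcal/mol; here it lies inside that range. Among these reactions a correction of -4.9 kcal/mol brought the electronic barrier to the one in free energy, within a margin of 1.3 kcal/mol, in at least four cases in five. For this reaction the median correction gives 38.1 kcal/mol, the computed barrier 38.5 kcal/mol: a gap of 0.4 kcal/mol, inside the margin. With the geometries unchanged, a better level, ωB97M-V/def2-TZVP, gives this step an electronic barrier of 35.1 kcal/mol.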